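`CC(C)[C@@H:3]1[C:6](=O)[CH:7]=[C:5]1C(F)(F)F`

One bond has to break here, C6-C3, the ring bond between the carbonyl carbon C6 and the carbon C3 that bears the isopropyl group. No new bond has to be made between atoms that start apart; the remaining work is a reshuffle of bond orders along the same carbon chain. C6-C7 rises to a double bond, C5-C3 rises to a double bond, and C7-C5 drops to a single bond. As a scheme, the change is `CC(C)[C@@H:3]1[C:6](=O)[CH:7]=[C:5]1C(F)(F)F>>CC(C)/[CH:3]=[C:5](/C(F)(F)F)[CH:7]=[C:6]=O`.

The starting material is `CC(C)[C@@H:3]1[C:6](=O)[CH:7]=[C:5]1C(F)(F)F`, a ketone in a four-membered ring of carbon atoms, and that ring also holds one carbon-carbon double bond. Going round the ring from the carbonyl, C6 carries the ketone oxygen, C7 carries one hydrogen, C5 carries the trifluoromethyl group, and C3 carries one hydrogen and the isopropyl group. C3 is the one stereogenic centre of the molecule. The ring double bond joins C7 and C5, and C3 closes the ring back to C6. The trifluoromethyl group therefore stands on an alkene carbon right next to the carbon with the isopropyl group.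

The product is `CC(C)/[CH:3]=[C:5](\[CH:7]=[C:6]=O)C(F)(F)F`, an open-chain ketene with no ring left. The oxygen stays on C6, which is now the central carbon of the ketene unit. C7 keeps its one hydrogen and links the ketene unit to C5. C5 keeps the trifluoromethyl group and is now an alkene carbon bonded to C3. C3 keeps its hydrogen and the isopropyl group, and it is no longer a stereogenic centre. Across the new alkene, as drawn, the isopropyl group and the trifluoromethyl group stand on opposite sides, which puts the isopropyl group on the same side as the ketene arm. So the four ring carbons end up as a four-carbon chain, with the oxygen at one end and the isopropyl group at the other.

This reaction's class has a card, which rests on 42 reactions of our own computing; each is, as drawn, an electrocyclic ring opening of a cyclobutenone to a vinylketene, and has a path that joins its two ends; all of them are computed here along the path that forms the new stereogenic double bond in the (E) form, and have an alkyl group as their varied group. At ωB97M-V/def2-TZVP//B3LYP-D3(BJ)/def2-SVP in the gas phase, all energies are electronic; a barrier counts from the minimum at the reactant end of the path. From 25.0 kcal/mol to 33.3 kcal/mol run the middle eight tenths of the card's barriers; the median of all is 29.1 kcal/mol. How far such an estimate carries, the members show: left out in turn and given the median of the others, they are missed by 2.5 kcal/mol on the mean; for 48% of them the estimate lies within two kcal/mol. Made without this reaction, the estimate is 29.1 kcal/mol. The barrier from the calculation itself is 31.4 kcal/mol. This barrier lies inside the span in which eight of ten of the card's barriers lie. The estimate is 2.3 kcal/mol too low; this miss is about as large as the card's mean error, 2.5 kcal/mol. At the saddle point, for C6-C3 the card's middle eight tenths run from 2.09 Å to 2.19 Å, the card's estimate is 2.11 Å, the calculated length 2.14 Å. The saddle point is central, judged by how far the bond changes have come.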